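`C[C:4](=[O:5])[C:7](C1OCCO1)=[C:2]=[O:10].C1C[C:6](=[O:8])C1`

Are O5-C6 and C2-O8 the bonds you have to make here, and does any bond have to break outright? Read the answer from the reaction as drawn: `C[C:4](=[O:5])[C:7](C1OCCO1)=[C:2]=[O:10].C1C[C:6](=[O:8])C1>>C[C:4]1=[C:7](C2OCCO2)[C:2](=[O:10])[O:8][C:6]2(CCC2)[O:5]1`. The step drawn here, read from left to right, is a [4+2] cycloaddition of an alpha-oxoketene with a carbonyl compound to a 1,3-dioxin-4-one.

What do you have on the left? You have two molecules. One is the ketene, which holds the chain O5-C4, C4-C7, C7-C2, with double bonds at O5-C4 and C7-C2 and a single bond at C4-C7. The other is cyclobutanone, whose carbonyl double bond is C6-O8. And on the right? You have one molecule, `CC1=C(C2OCCO2)C(=O)OC2(CCC2)O1`, carrying a new six-membered ring.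

Now take the changes in turn. O5-C6 forms, and C2-O8 forms. Does anything break outright? The answer is no: each atom pair joined on the left is still joined on the right. O5-C4 drops to a single bond, C7-C2 drops to a single bond and C6-O8 drops to a single bond, while C4-C7 rises to a double bond.

What sits at these atoms? C4 carries a methyl group, and C7 carries a dioxolane ring, attached through the ring carbon between its two oxygens. In the product, C2 is an ester carbon, bearing O10 as its carbonyl oxygen and O8 as a ring oxygen. C6 is a spiro centre there, bearing O5 and O8 and shared with the cyclobutane ring.

For both reaction energies the reactant side's energy is taken off the product side's: a difference between the separate, relaxed molecules of the two sides; throughout this class two molecules become one; the geometries, the harmonic frequencies and the energies all come from one level, B3LYP-D3(BJ)/def2-SVP in the gas phase; free energies are for ideal gases at 298.15 K, each species at 1 atm. In electronic energy the reaction energy is -30.9 kcal/mol, in free energy -11.5 kcal/mol: this step's correction comes to +19.4 kcal/mol. The entropy term alone comes to +15.8 kcal/mol: the product is one molecule where two moved and turned freely, and that motion is now vibration; zero-point energy and thermal enthalpy make up the other +3.6 kcal/mol of the correction. Across all classes, over 22,021 computed steps in which two molecules become one (none larger than 28 non-hydrogen atoms), the middle one of the corrections is +18.1 kcal/mol; four in five stay between +16.1 kcal/mol and +19.7 kcal/mol; for a step whose class is not counted, that gives: electronic reaction energy plus 18.1 kcal/mol, margin 2.0 kcal/mol. That margin comes from the classes counted, most of them cycloadditions, and does not hold for every class: many steps that join two molecules add only about 15 kcal/mol. In this class by itself 473 steps are counted: a median correction of +19.7 kcal/mol, with four in five from +18.8 kcal/mol to +20.5 kcal/mol; this step lies inside that range. On a further step of the class the estimate of the reaction energy in free energy is its electronic reaction energy plus 19.7 kcal/mol, give or take 0.9 kcal/mol (how far that range reaches from its median); such a margin covers the correction alone and says nothing of how accurate either reaction energy is. For this step the coarser estimate is -12.8 kcal/mol, the computed value -11.5 kcal/mol: 1.3 kcal/mol away, inside the coarser rule's margin of 2.0 kcal/mol. By the class's rule the estimate is -30.9 kcal/mol plus 19.7 kcal/mol, or -11.2 kcal/mol: a gap of 0.3 kcal/mol to the computed -11.5 kcal/mol, inside that rule's margin of 0.9 kcal/mol; here the class's rule comes nearer.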